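`CC(C)/[CH:7]=[S+:2]/[O-:9].O=C[CH:4]=[CH2:3]>>CC(C)[C@H:7]1[S:2][O:9][CH2:3][C@@H:4]1C=O`

`CC(C)/[CH:7]=[S+:2]/[O-:9].FC(F)(F)C(F)(F)[CH:4]=[CH2:3]>>CC(C)[C@H:7]1[S:2][O:9][CH2:3][C@@H:4]1C(F)(F)C(F)(F)F`

The two reactions drawn here belong to one class: read from left to right, each is a 1,3-dipolar cycloaddition of a sulfine (a thiocarbonyl oxide) to an alkene.

The single change sits on C4: a formyl group in the formyl member, a pentafluoroethyl group in the pentafluoroethyl member. Note for later: C4 is itself a reacting atom, one end of a new bond, so the changed group hangs directly on an atom where a bond forms.

Everything else is shared. The dipole is the same molecule in both. C7 carries an isopropyl group and one hydrogen and is double-bonded to S2; S2 has the formal positive charge; O9, singly bonded to S2, has the formal negative charge. In the alkene partner, C4 is double-bonded to C3. C3 is a bare methylene end, and C4 holds one hydrogen plus the changed group.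

Two bonds form in both members: C7-C4 and O9-C3. So the carbon end of the dipole goes to C4 and the oxygen end goes to C3. Nothing is drawn as breaking outright. C7-S2 drops to a single bond, C4-C3 drops to a single bond, and the formal charges on S2 and O9 are gone.

Each product is a neutral five-membered ring running C7, S2, O9, C3, C4, with sulfur and oxygen adjacent. The isopropyl group stays on C7 and the changed group stays on C4, so the two substituents sit on neighbouring ring carbons, both drawn as stereocentres.

A gap is called only where it is larger than 1.0 kcal/mol; each structure is the one optimised at B3LYP-D3(BJ)/def2-SVP, whatever the level of its energy; the two barriers have one kind of zero: the separated molecules; electronic energy and the gas phase hold for every barrier here.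

At B3LYP-D3(BJ)/def2-SVP one finds a barrier of 4.2 kcal/mol for the formyl member and of 5.9 kcal/mol for the pentafluoroethyl member: the formyl member has the lower one, by 1.7 kcal/mol.

The barriers at ωB97M-V/def2-TZVP are 16.1 kcal/mol for the formyl member and 18.5 kcal/mol for the pentafluoroethyl member; between the two lies a gap of 2.4 kcal/mol, the formyl member being the lower.

With the change of level the formyl member's barrier moves by +11.9 kcal/mol and the pentafluoroethyl member's by +12.6 kcal/mol; the gap between the two, counted as the pentafluoroethyl member's barrier less the formyl member's, changes from +1.7 kcal/mol to +2.4 kcal/mol, by 0.7 kcal/mol.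

Over 436 counted pairs, made of 356 reactions of this class, a barrier's move has a median size of 11.6 kcal/mol, a gap's move one of 0.7 kcal/mol, and eight of ten gaps move by no more than 1.1 kcal/mol; counted over the 297 pairs whose gap is called at B3LYP-D3(BJ)/def2-SVP: the same order at ωB97M-V/def2-TZVP in 249, the other order in none, too close to call in 48; this pair is one of those counted.

When a further pair of the class is taken up, what the gap is at B3LYP-D3(BJ)/def2-SVP serves as the estimate at ωB97M-V/def2-TZVP, and 1.1 kcal/mol is what eight of ten keep within; against a gap's 0.7 kcal/mol, a barrier's own median move is 11.6 kcal/mol: twice as much or more; none of these numbers says how accurate either level is.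

Worked on this pair: a move of 0.7 kcal/mol, within the 1.1 kcal/mol that eight of ten keep; the pair's order holds: the formyl member has the lower barrier at B3LYP-D3(BJ)/def2-SVP and at ωB97M-V/def2-TZVP.

How often such an estimate holds was counted on some computed cases of the class; for further cases it may hold less often.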